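I start with the drawing: `C[C:9](C)=[S+:4][O-:2].Brc1ccc([C:8]#[CH:7])cc1>>C[C:9]1(C)[S:4][O:2][C:8](c2ccc(Br)cc2)=[CH:7]1`. C9 bears two methyl groups and a double bond to S4. S4 carries the formal plus charge. O2, bonded to S4, carries the formal minus charge. On the other partner, C8 bears the bromophenyl ring and C7 bears a hydrogen, and a triple bond joins these two carbons.

The step drawn here, read from left to right, is a 1,3-dipolar cycloaddition of a sulfine (a thiocarbonyl oxide) to an alkyne.

Two bonds have to form: C9-C7 and O2-C8. C9-S4 drops to a single bond, and C7-C8 drops to a double bond. Five atoms make up the ring of the product: C9, S4, O2, C8 and C7.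

Now my questions. How high is the saddle point above the starting molecules? Does one number answer that? What happens to the figure when I change the kind of energy?

I need a convention before any figure: unless something else is named, an energy here is an electronic energy at ωB97M-V/def2-TZVP on geometries from B3LYP-D3(BJ)/def2-SVP in the gas phase, and a barrier is counted from the separated molecules. The saddle point has a 23.8 kcal/mol barrier in electronic energy above the separated molecules at ωB97M-V/def2-TZVP//B3LYP-D3(BJ)/def2-SVP in the gas phase. That is my starting figure.

Now I walk through the kinds of energy, one at a time. First, the saddle point has a 24.4 kcal/mol barrier in electronic energy with zero-point energy above the separated molecules at ωB97M-V/def2-TZVP//B3LYP-D3(BJ)/def2-SVP in the gas phase. Next, the step shows a 24.1 kcal/mol barrier in enthalpy above the separated molecules at ωB97M-V/def2-TZVP//B3LYP-D3(BJ)/def2-SVP in the gas phase.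

The free energy of activation is the gap in Gibbs energy between the saddle point and the starting molecules at a given temperature and pressure. In the harmonic treatment, the saddle point has a 35.9 kcal/mol barrier in free energy (harmonic, 1 atm) above the separated molecules at ωB97M-V/def2-TZVP//B3LYP-D3(BJ)/def2-SVP in the gas phase. I check the shift as well: going from electronic energy to free energy (harmonic, 1 atm) at B3LYP-D3(BJ)/def2-SVP in the gas phase raises the barrier, counted from the separated molecules, by 12.1 kcal/mol.

Now the low modes. I take them after Grimme and reach a 37.5 kcal/mol barrier in free energy (low modes after Grimme, 1 atm) above the separated molecules at ωB97M-V/def2-TZVP//B3LYP-D3(BJ)/def2-SVP in the gas phase.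

The standard state is my last change. I keep the harmonic treatment and land on a 34.0 kcal/mol barrier in free energy (harmonic, 1 M) above the separated molecules at ωB97M-V/def2-TZVP//B3LYP-D3(BJ)/def2-SVP in the gas phase. With the low modes after Grimme at that standard state, the saddle point has a 35.6 kcal/mol barrier in free energy (low modes after Grimme, 1 M) above the separated molecules at ωB97M-V/def2-TZVP//B3LYP-D3(BJ)/def2-SVP in the gas phase.

That closes the barriers. I go on to the ring at the end of the step.

The path has a reaction energy in electronic energy between the minima at the two ends of the path at B3LYP-D3(BJ)/def2-SVP in the gas phase that comes to -50.3 kcal/mol.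

The path also has a reaction energy in electronic energy between the minima at the two ends of the path at ωB97M-V/def2-TZVP//B3LYP-D3(BJ)/def2-SVP in the gas phase that comes to -42.0 kcal/mol.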